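I start with what the forecaster had. It had the structures and the list of bonds that change. It had no number from the calculation, and that is my starting point too.

The reaction as drawn: `C[C:1]1=[CH:6]CC[CH:2]=[CH:5]1.CCC[CH:4]=[O:9]>>CCC[C@@H:4]1[C@@H:6]2CC[C@@H:2]([CH:5]=[C:1]2C)[O:9]1`.

The step drawn here, read from left to right, is a hetero-Diels-Alder reaction of a diene with a heterodienophile.

Partner A is `C[C:1]1=[CH:6]CC[CH:2]=[CH:5]1`, which bears C1, C2, C5 and C6, and partner B is `CCC[CH:4]=[O:9]`, which bears C4 and O9.

I read the structures before anything else. Partner A is a six-membered ring. C1 carries the methyl group. C1 is doubly bonded to C6 and singly bonded to C5. C5 is doubly bonded to C2. Two methylene groups link C2 back to C6, so C6, C1, C5 and C2 make a conjugated chain inside the ring. Partner B is simpler. C4 carries the propyl chain and is doubly bonded to O9.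

Now the drawn changes. Two bonds form, C6-C4 and C2-O9, so a new six-membered ring closes through O9. C1-C5 rises to a double bond. C6-C1 drops to a single bond. C5-C2 drops to a single bond. C4-O9 drops to a single bond. That much is plain from the drawing.

Next comes the forecaster's reasoning, in its own order. The forecaster reasoned that neither partner was activated. It reasoned that the frontier orbitals would then be poorly matched. It concluded that the barrier would be raised by that mismatch.

Then the geometry. The forecaster thought the methyl group on C1 would push electron density toward C6. That should make C6 the nucleophilic end of the diene. C4 should be the electrophilic end of the carbonyl. The forecaster expected C6-C4 to be the fairly advanced bond at the transition state. C2-O9 should stay noticeably longer there. The forecaster reasoned that oxygen would engage its lone pair late.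

And the position on the path. The forecaster pictured one bond well formed and the other only partly so. It pictured the diene flattened toward the product and the carbonyl not yet pyramidal at oxygen, mistaking the atom that turns pyramidal, which is the carbon C4 and never the oxygen. The forecaster concluded that the transition state would stand in the middle of the path.

Now the calculation. What kind of path is it? The path runs in one stage. The saddle point has a single imaginary frequency of 491i cm-1. What does that mode stretch? C6-C4 makes up 67% of the stretching of the two forming bonds in the imaginary mode, and C2-O9 makes up 33% of the stretching of the two forming bonds in the imaginary mode.

I want the energies now. The setting, unless another is named: electronic energy, ωB97M-V/def2-TZVP//B3LYP-D3(BJ)/def2-SVP, the gas phase, with a barrier measured from the separated molecules. This step's numbers are for its exo transition state. The whole step carries a -20.1 kcal/mol reaction energy in electronic energy between the separate, relaxed molecules of the two sides at ωB97M-V/def2-TZVP//B3LYP-D3(BJ)/def2-SVP in the gas phase.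

How high is the climb? I split it into its parts. The 27.9 kcal/mol of electronic energy to distort partner A, the 15.9 kcal/mol of electronic energy to distort partner B and the electronic interaction energy of -23.7 kcal/mol between them add up to the barrier of 20.1 kcal/mol in electronic energy above the separated molecules at B3LYP-D3(BJ)/def2-SVP in the gas phase. For the climb itself, the calculation gives a 25.9 kcal/mol barrier in electronic energy above the separated molecules at ωB97M-V/def2-TZVP//B3LYP-D3(BJ)/def2-SVP in the gas phase. The blind forecast of 27.5 kcal/mol for the barrier in electronic energy above the separated molecules at ωB97M-V/def2-TZVP//B3LYP-D3(BJ)/def2-SVP in the gas phase was 1.6 kcal/mol too high, which counts as a hit.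

I move to the geometry of the saddle point. The optimised structure has C6-C4 measuring 2.05 Å at the transition state. The forecast of 2.05 Å for C6-C4 was exactly right, which counts as a hit. The carbon-oxygen contact comes next, with C2-O9 measuring 2.11 Å. The forecast of 2.35 Å for C2-O9 was 0.24 Å too long. For scale, I look at the product, with C6-C4 measuring 1.55 Å at the product end of the path and C2-O9 measuring 1.44 Å.

Lengths are one measure, and I need a second. The bond orders are of Wiberg's kind, in the IAO basis and the charges are IAO charges, at B3LYP-D3(BJ)/def2-SVP. The ring of partner A shows C1-C5 with a bond order of 1.38 at the transition state, C6-C1 with a bond order of 1.34 and C5-C2 with a bond order of 1.47. The carbonyl of partner B has C4-O9 with a bond order of 1.43.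

What about charge between the partners? Partner A has given up 0.25 e of charge at the transition state, and partner B has taken up 0.25 e of charge at the transition state.

Last question: where on the path does the saddle point stand? The two new contacts show C6-C4 with a bond order of 0.47 at the transition state and C2-O9 with a bond order of 0.30. C6-C4 has made 48% of its change in bond order, and C2-O9 has made 32% of its change in bond order. On average the two forming bonds stand at 40% of their change in bond order. The computed structure has a synchronicity of 0.80 at the transition state. The blind forecast that the transition state would be central holds: the transition state is central.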